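`COC(=O)[N-:3][N+:1](C)=[CH2:6].CC(=O)[C:8]#[CH:2]`

Two bonds have to be made, C6-C2 and N3-C8, and in the drawing none has to be broken outright. C6-N1 drops to a single bond. C2-C8 is drawn triple in the one partner and double in the ring. The reaction as drawn is `COC(=O)[N-:3][N+:1](C)=[CH2:6].CC(=O)[C:8]#[CH:2]>>COC(=O)[N:3]1[N:1](C)[CH2:6][CH:2]=[C:8]1C(C)=O`. As drawn, from left to right, this step is a 1,3-dipolar cycloaddition of an azomethine imine to an alkyne.

In `COC(=O)[N-:3][N+:1](C)=[CH2:6]`, N3 bears the negative formal charge and the methoxycarbonyl group, while N1 bears the positive formal charge, a methyl group and the double bond to the methylene carbon C6. In `CC(=O)[C:8]#[CH:2]`, C2 is the alkyne end with its hydrogen, and C8 carries the acetyl group. C6 and N3 are the two ends of a three-atom chain with N1 in the middle, and C2 and C8 are the two carbons that take them up. The pairing as drawn is C6 with C2 and N3 with C8, so the acetyl group comes to stand on the ring carbon bonded to N3. The drawn product holds a five-membered ring with two adjacent nitrogen atoms.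

The path can now be followed from the reactant end. The level is B3LYP-D3(BJ)/def2-SVP in the gas phase, the energies are given in electronic energy and a barrier is counted from the complex of the two partners, unless something else is named. Bond orders are Wiberg bond orders in the IAO basis.

Where on the way from the two partners to the ring does the transition state lie? The transition state comes at 28% of the stretch of the path in which the bonds change. How high is that point? Here the climb comes out as a barrier of 7.4 kcal/mol in electronic energy above the complex of the two partners at B3LYP-D3(BJ)/def2-SVP in the gas phase. Beside it stands a barrier of 10.9 kcal/mol in electronic energy above the complex of the two partners at ωB97M-V/def2-TZVP//B3LYP-D3(BJ)/def2-SVP in the gas phase. Which of the two new bonds has come further at that point? At the transition state, C6-C2 is further along than N3-C8. How far have C6-C2 and N3-C8 come there? At the transition state the two forming bonds stand, on average, at 24% of their change in bond order; under 40% counts as early and over 60% as late, so it is early; the per cent of the stretch measures something else, the place on the way.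

Do the two bonds change together or one after the other? Along the path C6-C2 changes before N3-C8. Along the path the bonds change in one stage. Where along the stretch is each of them half changed? C6-C2 is half changed at 37% of the stretch of the path in which the bonds change, and N3-C8 is half changed at 68% of that stretch.

Past the transition state, the atoms to watch are C6 and C2, then N3 and C8. 51% of the way along the stretch of the path in which the bonds change, the electronic energy at B3LYP-D3(BJ)/def2-SVP in the gas phase lies 1.9 kcal/mol below the complex of the two partners; C6-C2 measures 1.70 Å (bond order 0.79), N3-C8 measures 2.31 Å (0.36). The pair to read once more is C6-C2 with N3-C8, the two bonds of the ring that the drawing closes. 100% of the way along that stretch, the energy lies at -42.0 kcal/mol; C6-C2 measures 1.53 Å (bond order 0.99), N3-C8 measures 1.51 Å (0.98). At 100% of that stretch the path is not yet at its end: the energy there lies 14.1 kcal/mol above the minimum at the product end of the path. The calculation gives a reaction energy that comes to -56.1 kcal/mol in electronic energy between the minima at the two ends of the path at B3LYP-D3(BJ)/def2-SVP in the gas phase.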